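`C[C:1](=O)[C@@:5]1(C)[CH:3]=[CH:6][C:7]([N+](=O)[O-])=[CH:8]1`

Look first at what sits on the reacting atoms. C5 carries a methyl group and an acetyl group, whose carbonyl carbon is C1. Its ring neighbour C8 carries one hydrogen, and the next ring atom, C7, carries the nitro group. Here is the step as drawn: `C[C:1](=O)[C@@:5]1(C)[CH:3]=[CH:6][C:7]([N+](=O)[O-])=[CH:8]1>>C[C:1](=O)[C@H:8]1[C:5](C)=[CH:3][CH:6]=[C:7]1[N+](=O)[O-]`. As drawn, from left to right, this step is a [1,5]-sigmatropic shift of an acyl group around a cyclopentadiene ring.

What has to change? C1-C5 breaks and C1-C8 forms. In the ring, C5-C3 rises to a double bond, and C7-C6 does too. C8-C7 drops to a single bond, and C6-C3 does too.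

How high would you put the climb from the structures alone? The forecaster reasoned that the carbonyl group could interact with both C5 and C8 at once. It thought the carbonyl oxygen would help spread charge in the transition state. The forecaster expected the nitro group beside C8 to stabilise negative character on the diene fragment and to lower the barrier somewhat.

And the energy of the product? The forecaster reasoned that the product would be more stable because its methyl group would stand on a ring double bond. It also expected the nitro group to stay conjugated. It concluded that the step would run downhill.

Now, what does the calculation say? Here the level is ωB97M-V/def2-TZVP//B3LYP-D3(BJ)/def2-SVP in the gas phase, energies are told in electronic energy and a barrier is measured from the reactant at its lowest located minimum, save where something else is named. On that footing you pay a 19.0 kcal/mol barrier at ωB97M-V/def2-TZVP//B3LYP-D3(BJ)/def2-SVP in the gas phase, in electronic energy, above the reactant at its lowest located minimum. The blind forecast of 18.0 kcal/mol for the barrier in electronic energy above the reactant at its lowest located minimum at ωB97M-V/def2-TZVP//B3LYP-D3(BJ)/def2-SVP in the gas phase was 1.0 kcal/mol too low, which counts as a hit.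

From where do you count, though? Start the count elsewhere and you have an 18.8 kcal/mol barrier at ωB97M-V/def2-TZVP//B3LYP-D3(BJ)/def2-SVP in the gas phase, in electronic energy, above the minimum at the reactant end of the path.

Next, keep the geometries and change the method. On the geometries optimised at B3LYP-D3(BJ)/def2-SVP, the saddle point's and those of the minima on both sides, the barrier in electronic energy above the reactant at its lowest located minimum in the gas phase comes to 16.2 kcal/mol at B3LYP-D3(BJ)/def2-SVP, 16.1 kcal/mol at B3LYP-D3(BJ)/def2-TZVP, 17.4 kcal/mol at M06-2X/6-31G(d), 18.6 kcal/mol at ωB97X-D/def2-TZVP and 19.0 kcal/mol at ωB97M-V/def2-TZVP. How far does each method stand from the one that built the geometries? Begin with the first comparison: in electronic energy in the gas phase, the change from B3LYP-D3(BJ)/def2-SVP to B3LYP-D3(BJ)/def2-TZVP//B3LYP-D3(BJ)/def2-SVP moves the barrier, counted from the reactant at its lowest located minimum, by 0.1 kcal/mol: the two values count as about the same. Then, in electronic energy in the gas phase, the change from B3LYP-D3(BJ)/def2-SVP to M06-2X/6-31G(d)//B3LYP-D3(BJ)/def2-SVP raises the barrier, counted from the reactant at its lowest located minimum, by 1.2 kcal/mol. And finally, in electronic energy in the gas phase, the change from B3LYP-D3(BJ)/def2-SVP to ωB97X-D/def2-TZVP//B3LYP-D3(BJ)/def2-SVP raises the barrier, counted from the reactant at its lowest located minimum, by 2.4 kcal/mol.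

Where does the step lead? The path closes with a -5.4 kcal/mol reaction energy at ωB97M-V/def2-TZVP//B3LYP-D3(BJ)/def2-SVP in the gas phase, in electronic energy, between the minima at the two ends of the path. You also have a -7.5 kcal/mol reaction energy at B3LYP-D3(BJ)/def2-SVP in the gas phase, in electronic energy, between the minima at the two ends of the path. The calculation adds a -5.2 kcal/mol reaction energy at ωB97M-V/def2-TZVP//B3LYP-D3(BJ)/def2-SVP in the gas phase, in electronic energy, between the reactant and the product, each at its lowest located minimum. The blind forecast of -5.0 kcal/mol for the reaction energy in electronic energy between the reactant and the product, each at its lowest located minimum at ωB97M-V/def2-TZVP//B3LYP-D3(BJ)/def2-SVP in the gas phase was 0.2 kcal/mol too high, which counts as a hit.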